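My starting point is the drawing: `CC[C:5]#[N+:4][CH2-:7].C[C:2](C)=[CH:1]CC#N>>CC[C:5]1=[N:4][CH2:7][C@H:1](CC#N)[C:2]1(C)C`. The forecaster reasoned that C7, the methylene end, would be strongly nucleophilic. It expected the negative charge and the largest lobe of the filled frontier orbital to sit on C7, but it was probably mistaken about that lobe, which in a nitrile ylide of this kind usually lies on the other end, C5. As drawn, from left to right, this step is a 1,3-dipolar cycloaddition of a nitrile ylide to an alkene. Partner A is `[CH2-:7][N+:4]#[C:5]CC`, which bears N4, C5 and C7, and partner B is `C[C:2](C)=[CH:1]CC#N`, which bears C1 and C2.

I read the atoms one by one. N4 sits between C5 and C7. C5 carries the ethyl group and a triple bond to N4. N4 bears the positive formal charge and C7 the negative one. C1 and C2 share the double bond. C2 carries two methyl groups. C1 carries one hydrogen and a methylene arm that ends in the cyano group. Two new bonds form: C5-C2 and C7-C1. C7 joins C1 and C5 joins C2, so the chain of three atoms closes onto the alkene. C2-C1 drops to a single bond, and C5-N4 drops from a triple to a double bond. The product is a five-membered ring. The cyano group stays untouched. I commit to that reading of the drawing.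

Now back to the forecaster's line of thought. The forecaster thought the cyano group too remote to help C1 or C2. It judged the alkene a plain trisubstituted double bond, rich in electrons. It reasoned that C1 would be the accessible end for C7. It reasoned that C2 could best bear a partial positive charge as C7 pushed electron density into the alkene, but it mistook the sign: such a push at C1 would build partial negative charge on C2. The forecaster argued that C5 would have to reach a carbon shielded by two methyl groups. It concluded that the two new bonds should form unevenly. The forecaster expected C7-C1 to be the shorter of the two at the saddle point, and C5-C2 should still be quite long there. The forecaster thought the ylide a reactive, high-energy partner. It expected the unactivated alkene and the shielded C2 to raise the barrier somewhat. The forecaster expected long forming bonds and a ring far from closed at the saddle point, so it concluded that the transition state would be early.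

I turn to the calculation and take one quantity at a time. The energy comes first: here the level is M06-2X/def2-TZVP//B3LYP-D3(BJ)/def2-SVP in the gas phase, energies are told in electronic energy and a barrier is measured from the complex of the two partners, save where something else is named. The calculation gives a barrier of 12.8 kcal/mol at M06-2X/def2-TZVP//B3LYP-D3(BJ)/def2-SVP in the gas phase, in electronic energy, above the complex of the two partners. The blind forecast of 11.0 kcal/mol for the barrier in electronic energy above the complex of the two partners at M06-2X/def2-TZVP//B3LYP-D3(BJ)/def2-SVP in the gas phase was 1.8 kcal/mol too low, which counts as a hit. Over the whole step there is a -66.3 kcal/mol reaction energy at M06-2X/def2-TZVP//B3LYP-D3(BJ)/def2-SVP in the gas phase, in electronic energy, between the minima at the two ends of the path.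

I go to the geometry of the saddle point. The optimised structure has C5-C2 at 2.33 Å at the transition state. The forecast of 2.48 Å for C5-C2 was 0.15 Å too long, which counts as a hit. The second new bond is my next stop. In that same structure I find C7-C1 at 2.57 Å. The forecast of 2.18 Å for C7-C1 was 0.39 Å too short. C7-C1 at the transition state, 2.57 Å, is longer than C5-C2, 2.33 Å. The forecast that C7-C1 would be the shorter new bond does not hold. For scale, the closed ring has C5-C2 at 1.54 Å at the product end of the path and C7-C1 at 1.55 Å.

Now the frontier orbitals of the separate partners. I compare both pairings. The gap from the HOMO of partner B to the LUMO of partner A at B3LYP-D3(BJ)/def2-SVP, 7.0 eV, is larger than the gap from the HOMO of partner A to the LUMO of partner B at B3LYP-D3(BJ)/def2-SVP, 5.2 eV.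

Two terms need fixing before I go on: by bond order is meant the Wiberg bond order in the IAO basis, by charge the IAO charge, at B3LYP-D3(BJ)/def2-SVP. Charge has moved between the partners: partner A has given up 0.14 e of charge at the transition state, and partner B has taken up 0.14 e of charge at the transition state.

How far have the two new bonds come? The saddle point shows C5-C2 with a bond order of 0.25 at the transition state and C7-C1 with a bond order of 0.23. Two bonds of the starting skeleton show C2-C1 with a bond order of 1.60 and C7-N4 with a bond order of 1.44. I put the new bonds in percent. C5-C2 has covered 26% of the way to its product bond order, and C7-C1 has covered 24% of the way to its product bond order. At the transition state, C5-C2 and C7-C1 are about equally far along. One figure covers the pair: on average the two forming bonds stand at 25% of their change in bond order at the transition state. What does the whole path look like? The path has a single stage. That leaves the character of the saddle point. The blind forecast that the transition state would be early holds: this is an early transition state.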